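`[N-:7]=[N+:4]=[O:9].C[C:2](Oc1ccccc1)=[CH2:5]>>C[C@:2]1(Oc2ccccc2)[N:7]=[N:4][O:9][CH2:5]1`

`[N-:7]=[N+:4]=[O:9].CC(C)(C)OC(=O)[C:2](C)=[CH2:5]>>CC(C)(C)OC(=O)[C@@:2]1(C)[N:7]=[N:4][O:9][CH2:5]1`

Each of the two reactions drawn here, read from left to right, is a 1,3-dipolar cycloaddition of nitrous oxide to an alkene.

Both reactions start from the same nitrous oxide, a chain of three atoms N7, N4 and O9, drawn with a formal negative charge on the end nitrogen N7 and a formal positive charge on the central nitrogen N4. Both alkenes share one frame: C5 is a bare methylene end, double-bonded to C2, and C2 carries a methyl group. Two bonds form in each reaction: O9-C5 and N7-C2. The C5-C2 bond drops to a single bond, the O9-N4 bond drops to a single bond, and nothing is drawn as breaking outright. The one thing changed is the remaining group on C2. It sits directly on a reacting atom, the carbon end of the new N7-C2 bond. In the phenoxy member, that group is a benzene ring tied to C2 through an ether oxygen. In the tert-butoxycarbonyl member, C2 is bonded to the carbon of a carbonyl group, an ester whose second oxygen bears a tert-butyl group. Each product is a five-membered ring of C2, N7, N4, O9 and C5, with a double bond between the two nitrogens, and C2 holds the methyl group and the changed group.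

Both kinds of energy are computed on one set of geometries, optimised at B3LYP-D3(BJ)/def2-SVP, with the harmonic frequencies from there; the numbers compared are barriers at B3LYP-D3(BJ)/def2-SVP in the gas phase; the two barriers have the same kind of zero: the separated molecules; no lower barrier is named where the two lie within 1.0 kcal/mol; the free energies are for 298.15 K, each molecule taken as an ideal gas at 1 atm; at the saddle point the two molecules move as one: of two molecules' translation and rotation only one molecule's is left, and the free energy counts that loss where the electronic energy does not.

The phenoxy member comes to a barrier of 27.9 kcal/mol in electronic energy, the tert-butoxycarbonyl member to one of 23.4 kcal/mol: the two lie 4.5 kcal/mol apart, and the tert-butoxycarbonyl member has the lower barrier.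

In free energy the calculation gives 40.4 kcal/mol for the phenoxy member and 35.4 kcal/mol for the tert-butoxycarbonyl member, a gap of 5.0 kcal/mol with the tert-butoxycarbonyl member as the lower.

The change from electronic energy to free energy moves the phenoxy member's barrier by +12.5 kcal/mol and the tert-butoxycarbonyl member's by +12.0 kcal/mol; taken as the tert-butoxycarbonyl member's barrier less the phenoxy member's, the gap is -4.5 kcal/mol in electronic energy and -5.0 kcal/mol in free energy, a move of 0.5 kcal/mol.

For the 214 pairs counted in this class, which 201 reactions make up, the sizes of the moves have these medians: 12.1 kcal/mol for a barrier, 0.3 kcal/mol for a gap; for eight of ten gaps the move is 0.7 kcal/mol or less; among the 120 pairs with a called gap in electronic energy the order is the same in free energy for 103, the other way round for none and too close to call for 17; the count takes in this pair too.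

With a further pair of the class in view, the gap in free energy is estimated as the gap in electronic energy, plus or minus 0.7 kcal/mol in eight cases of ten; a single barrier is another matter: its median move, 12.1 kcal/mol, is at least twice the gap's, 0.3 kcal/mol; how true the harmonic treatment is lies outside these numbers.

This pair's gap moves by 0.5 kcal/mol, within the allowance of 0.7 kcal/mol; the pair's order holds: the tert-butoxycarbonyl member has the lower barrier in electronic energy and in free energy.

How often such an estimate holds was counted on some computed cases of the class; for further cases it may hold less often.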